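Step to keep in my notes: `N#C[C:4]1=[C:7](Oc2ccccc2)[C@H:5]2O[C@@H:6]1[CH:2]=[CH:3]2>>N#C[C:4]#[C:7]Oc1ccccc1.o1[cH:5][cH:3][cH:2][cH:6]1`.

The step drawn here, read from left to right, is a retro-Diels-Alder loss of an alkyne from a 7-oxanorbornadiene to a furan.

Made and broken, by label: C5-C7 and C6-C4 are the two bonds that break, and no bond forms between atoms that start apart. The other four changes are changes of order on bonds already in place. C5-C3 rises to a double bond, and so does C2-C6. C3-C2 drops to a single bond. C4-C7 is drawn double on the left and triple on the right.

The reactant is one molecule whose bicyclic core has seven ring atoms: C2 through C7 and one oxygen. C5 and C6 are the bridgeheads, each with one hydrogen. Three bridges join them: the oxygen alone, the two-carbon bridge C3-C2, and the two-carbon bridge C7-C4. Both two-carbon bridges are drawn double. C5 is bonded to C3 and C7, and C6 is bonded to C2 and C4. Counting around the skeleton gives two five-membered rings that share the oxygen, plus one six-membered ring made of the six carbons.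

Substituents at the reacting atoms: C2 and C3 carry one hydrogen each. C4 carries the cyano group, and C7 carries the phenoxy group through its oxygen, so neither of these two carbons has a hydrogen. The two breaking bonds differ as drawn: C5-C7 ends at the phenoxy carbon, and C6-C4 ends at the cyano carbon.

New on the right: two separate molecules. The oxygen, C5, C3, C2 and C6 make up the five-membered furan ring, with a hydrogen on each of its four carbons. The other molecule is the alkyne, with the cyano group on one end of its triple bond and the phenoxy group on the other.

B3LYP-D3(BJ)/def2-SVP for energies, geometries and harmonic frequencies alike, an ideal gas at 298.15 K and 1 atm; in this class one molecule passes through the saddle point, and barriers count from the reactant at its lowest located minimum.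

From electronic to Gibbs free energy a barrier adds three changes: zero-point energy, thermal enthalpy, and entropy times minus the temperature.

A correction of -3.4 kcal/mol leads from 35.3 kcal/mol in electronic energy to 31.9 kcal/mol in free energy.

One molecule keeps its translation and nearly all its rotation: the entropy term alone comes to -1.7 kcal/mol.

In the 196 reactions counted for this class the median correction is -3.8 kcal/mol, four in five from -4.4 kcal/mol to -3.0 kcal/mol; here it lies inside that range.

What to try on a further reaction of the class: take off 3.8 kcal/mol, allow a margin of 0.8 kcal/mol; at least four cases in five stayed inside that.

For this reaction the median correction gives 31.5 kcal/mol, the computed barrier 31.9 kcal/mol: a gap of 0.4 kcal/mol, inside the margin.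

How often such an estimate holds was counted on some computed cases of the class; for further cases it may hold less often.

On the same geometries the more reliable ωB97M-V/def2-TZVP gives this step an electronic barrier of 45.6 kcal/mol.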